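`FC(F)(F)[C:3]1=[C:9](c2ccccc2)[CH2:4][N:2]=[N:1][CH2:5]1`

A: C4-N2 and C5-N1 have to break in `FC(F)(F)[C:3]1=[C:9](c2ccccc2)[CH2:4][N:2]=[N:1][CH2:5]1>>FC(F)(F)[C:3]([C:9](c1ccccc1)=[CH2:4])=[CH2:5].[N:2]#[N:1]`.

B: What happens to the atoms around those two bonds?

A: The ring as drawn has six members: C3, C9, C4, N2, N1 and C5. The trifluoromethyl group stands on C3 and the phenyl group on C9. N1-N2 rises to a triple bond, and N1 and N2 leave as `N#N`. C4-C9 and C3-C5 each rise to a double bond, and C9-C3 drops to a single bond. That leaves the diene `C=C(C(=C)C(F)(F)F)c1ccccc1`. As drawn, from left to right, this step is a retro-Diels-Alder loss of dinitrogen from a 3,6-dihydropyridazine to a diene.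

B: Where were the structures located?

A: The saddle point and the minima on both sides were optimised at B3LYP-D3(BJ)/def2-SVP. Every other level here is a single point on those geometries.

B: Then two questions are open. How high is the saddle point above the reactant, and how far does that number differ from level to level? And what energy separates the two sides of the step?

A: Let me fix the convention. What follows is electronic energy at B3LYP-D3(BJ)/def2-SVP in the gas phase wherever nothing else is named, with each barrier counted from the reactant at its lowest located minimum.

B: Give me the shifts before any barrier. What happens on going to the smaller of the two basis sets paired with the Minnesota functional?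

A: Going from B3LYP-D3(BJ)/def2-SVP to M06-2X/6-31G(d)//B3LYP-D3(BJ)/def2-SVP, in electronic energy in the gas phase, raises the barrier, counted from the reactant at its lowest located minimum, by 2.1 kcal/mol.

B: And with the larger basis set on that functional?

A: Going from B3LYP-D3(BJ)/def2-SVP to M06-2X/6-311+G(d,p)//B3LYP-D3(BJ)/def2-SVP, in electronic energy in the gas phase, raises the barrier, counted from the reactant at its lowest located minimum, by 1.2 kcal/mol.

B: What about the remaining level?

A: Going from B3LYP-D3(BJ)/def2-SVP to PBE0-D3(BJ)/def2-TZVP//B3LYP-D3(BJ)/def2-SVP, in electronic energy in the gas phase, raises the barrier, counted from the reactant at its lowest located minimum, by 2.5 kcal/mol.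

B: Now the barriers themselves, beginning from the level of the geometry.

A: The calculation finds a barrier in electronic energy above the reactant at its lowest located minimum at B3LYP-D3(BJ)/def2-SVP in the gas phase that comes to 10.9 kcal/mol. Next stands a barrier in electronic energy above the reactant at its lowest located minimum at M06-2X/6-31G(d)//B3LYP-D3(BJ)/def2-SVP in the gas phase that comes to 13.0 kcal/mol. Then comes a barrier in electronic energy above the reactant at its lowest located minimum at M06-2X/6-311+G(d,p)//B3LYP-D3(BJ)/def2-SVP in the gas phase that comes to 12.1 kcal/mol. The remaining level brings a barrier in electronic energy above the reactant at its lowest located minimum at PBE0-D3(BJ)/def2-TZVP//B3LYP-D3(BJ)/def2-SVP in the gas phase that comes to 13.4 kcal/mol.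

B: And the two sides of the step, in that same order of levels?

A: We begin with a reaction energy of -29.3 kcal/mol in electronic energy between the separate, relaxed molecules of the two sides at B3LYP-D3(BJ)/def2-SVP in the gas phase. Next stands a reaction energy of -30.8 kcal/mol in electronic energy between the separate, relaxed molecules of the two sides at M06-2X/6-31G(d)//B3LYP-D3(BJ)/def2-SVP in the gas phase. Then comes a reaction energy of -35.9 kcal/mol in electronic energy between the separate, relaxed molecules of the two sides at M06-2X/6-311+G(d,p)//B3LYP-D3(BJ)/def2-SVP in the gas phase. The list closes with a reaction energy of -26.3 kcal/mol in electronic energy between the separate, relaxed molecules of the two sides at PBE0-D3(BJ)/def2-TZVP//B3LYP-D3(BJ)/def2-SVP in the gas phase.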